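In `CCO[C:2](=[O:3])[N:8](C)[SiH3:1]` the nitrogen N8 carries three groups: a methyl group, the silyl group around Si1, and the carbonyl carbon C2. That carbon also bears an ethoxy group and the carbonyl oxygen O3, so N8 and C2 are the two atoms that stand between Si1 and O3. The reaction as drawn is `CCO[C:2](=[O:3])[N:8](C)[SiH3:1]>>CCO/[C:2]([O:3][SiH3:1])=[N:8]\C`. Reading the two sides against each other, Si1-O3 forms and Si1-N8 breaks. In the same step, N8-C2 rises to a double bond and C2-O3 drops to a single bond. The methyl group stays on N8 and the ethoxy group stays on C2.

The step drawn here, read from left to right, is a 1,3-shift of a silyl group from nitrogen to oxygen.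

The two minima and the saddle point between them were optimised at B3LYP-D3(BJ)/def2-SVP in the gas phase. Every other level named here is a single point on those structures. How high is the barrier at the level of the geometry, and what do the other levels give on the same structures? What reaction energy belongs to each level?

Unless something else is named, an energy here is an electronic energy at B3LYP-D3(BJ)/def2-SVP in the gas phase, and a barrier is counted from the minimum at the reactant end of the path. The level of the geometry gives the step a 19.4 kcal/mol barrier in electronic energy above the minimum at the reactant end of the path at B3LYP-D3(BJ)/def2-SVP in the gas phase. The next level exchanges the basis set alone, and there the step has an 18.3 kcal/mol barrier in electronic energy above the minimum at the reactant end of the path at B3LYP-D3(BJ)/6-31G(d)//B3LYP-D3(BJ)/def2-SVP in the gas phase. The last level exchanges both functional and basis set, and the same saddle point then carries a 16.5 kcal/mol barrier in electronic energy above the minimum at the reactant end of the path at PBE0-D3(BJ)/def2-TZVP//B3LYP-D3(BJ)/def2-SVP in the gas phase.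

Now the reaction energies. Between the two minima, the calculation finds a reaction energy of 13.2 kcal/mol in electronic energy between the minima at the two ends of the path at B3LYP-D3(BJ)/def2-SVP in the gas phase. The single point with the exchanged basis set comes to a reaction energy of 12.2 kcal/mol in electronic energy between the minima at the two ends of the path at B3LYP-D3(BJ)/6-31G(d)//B3LYP-D3(BJ)/def2-SVP in the gas phase. The remaining single point yields a reaction energy of 12.5 kcal/mol in electronic energy between the minima at the two ends of the path at PBE0-D3(BJ)/def2-TZVP//B3LYP-D3(BJ)/def2-SVP in the gas phase.

How large is the difference in barrier, set against the level of the geometry? For the exchange of basis set, in electronic energy in the gas phase, the change from B3LYP-D3(BJ)/def2-SVP to B3LYP-D3(BJ)/6-31G(d)//B3LYP-D3(BJ)/def2-SVP lowers the barrier, counted from the minimum at the reactant end of the path, by 1.1 kcal/mol. For the exchange of functional and basis set, in electronic energy in the gas phase, the change from B3LYP-D3(BJ)/def2-SVP to PBE0-D3(BJ)/def2-TZVP//B3LYP-D3(BJ)/def2-SVP lowers the barrier, counted from the minimum at the reactant end of the path, by 2.9 kcal/mol.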